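Bonds to make and break in `O=C(C(F)(F)F)[C:2]1=[CH:5][CH:7]=[CH:6][CH2:3][CH2:10]1.[CH:9]#[CH:13]>>O=C(C(F)(F)F)[c:2]1[cH:5][cH:7][cH:6][cH:3][cH:10]1.[CH2:9]=[CH2:13]`: H3-C9 and H10-C13 form, H3-C3 and C10-H10 break. As drawn, from left to right, this step is a transfer of two hydrogens from a cyclohexadiene to an alkyne, drawn as one step. The ring molecule has six carbons and carries a trifluoroacetyl group on C2, and C2 also starts one of its two ring double bonds. C5-C7 is the single bond between those double bonds, and C7-C6 is the other double bond. C3 and C10 are neighbouring saturated ring carbons, each a methylene: C3 holds H3 and one other hydrogen, C10 holds H10 and one other hydrogen. C3 is attached to C6, and C10 to C2, the carbon with the group. The other molecule is acetylene, with one hydrogen on each of C9 and C13 and a triple bond C9-C13 between them. H3 goes from C3 to C9, and H10 goes from C10 to C13, landing the two hydrogens on different carbons of the alkyne. C3-C10 gains double-bond character. What is new in the products is a benzene ring, in which C3 and C10 each bear one hydrogen, and ethene, in which C9 and C13 each bear two hydrogens and share a double bond. In this class two molecules meet at the saddle point; level, geometries and harmonic frequencies: B3LYP-D3(BJ)/def2-SVP; ideal gases, 298.15 K, 1 atm each; barriers count from the separated molecules. Zero-point energy, thermal enthalpy and entropy all change on the way up; the first two changes, and minus the temperature times the third, make the electronic barrier a free energy of activation. This step's barrier: 21.8 kcal/mol in electronic energy, 29.2 kcal/mol in free energy; the correction is +7.4 kcal/mol. Taken alone the entropy term amounts to +10.9 kcal/mol; joining two freely moving molecules into one unit at the saddle point trades translation and rotation for vibration. The corrections of 46 counted steps of the class have a median of +7.6 kcal/mol; four fifths lie from +7.1 kcal/mol to +9.1 kcal/mol; the step told here lies inside that range. Add 7.6 kcal/mol to a further step's electronic barrier to estimate its barrier in free energy; of the class's counted steps at least four in five lay within the margin, 1.5 kcal/mol. The rule's answer for this step is 29.4 kcal/mol, the calculated barrier 29.2 kcal/mol; they part by 0.2 kcal/mol: inside the margin. On the same geometries the more reliable ωB97M-V/def2-TZVP gives this step an electronic barrier of 32.8 kcal/mol.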